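Start with the groups at the reacting atoms, read off the drawn reaction: `c1cc[c:5]([O:1]/[CH:2]=[N:9]/C2CCCC2)cc1>>c1cc[c:5]([N:9](C2CCCC2)[CH:2]=[O:1])cc1`. As drawn, from left to right, this step is a Chapman rearrangement. The left side is one uncharged molecule, an imidate. C5 is the ring carbon of a phenyl group, and the ring carries no other substituent: the two ring carbons next to C5 each bear a hydrogen. O1 links C5 to C2 and has no further partner, with a single bond on each side. C2 bears one hydrogen and no carbon group, so its other two partners are heteroatoms: O1 by a single bond, N9 by a double bond. N9 bears the cyclopentyl group through one ring carbon, and it has no hydrogen. The cyclopentyl ring has five carbons and the phenyl ring has six, and both rings are present on each side of the arrow.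

The right side has the same atoms in one molecule, again with no formal charge. The phenyl group has a new partner: the C5-O1 bond breaks and the C5-N9 bond forms. In the same step, O1-C2 rises to a double bond and C2-N9 drops to a single bond. The link from N9 to the cyclopentyl group and the hydrogen on C2 stay as drawn.

The product is a formamide, `[O:1]=[CH:2][N:9]([c:5]1ccccc1)C1CCCC1`. N9 now bears three groups, phenyl, cyclopentyl and the formyl carbon C2, while O1 is a terminal oxygen on C2 and has lost its link to the ring. Both barriers count from the reactant at its lowest located minimum, at B3LYP-D3(BJ)/def2-SVP in the gas phase, with geometries and harmonic frequencies of that level; in this class one molecule passes through the saddle point. The energy that vibrations keep at absolute zero, the zero-point energy, differs between starting point and saddle point: that difference is added. This reaction's barrier: 43.7 kcal/mol in electronic energy, 42.0 kcal/mol with zero-point energy; the correction is -1.7 kcal/mol. 127 reactions of the class are counted: their median correction is -1.7 kcal/mol, and four of five run from -1.9 kcal/mol to -1.4 kcal/mol. For a further reaction of the class: its electronic barrier less 1.7 kcal/mol, margin 0.3 kcal/mol: enough in at least four of five counted reactions. For this reaction the median correction gives 42.0 kcal/mol, the computed barrier 42.0 kcal/mol: a gap of 0.0 kcal/mol, inside the margin.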